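Question: what is the barrier of this step, and which numbers can stand under that name?

The step as drawn is `[N-:9]=[N+:6]=[O:4].CCC(=O)/[CH:7]=[CH:1]\C>>CCC(=O)[C@H:7]1[N:9]=[N:6][O:4][C@H:1]1C`. In the alkene, C7 carries a carbonyl group that bears an ethyl group, and C1 carries a methyl group. In the other partner the chain runs N9, N6, O4, with the formal negative charge on N9 and the formal positive charge on N6. O4-C1 and N9-C7 are the two new bonds, so a ring of five atoms closes. O4-N6 drops to a single bond, and C1-C7 drops to a single bond. The step drawn here, read from left to right, is a 1,3-dipolar cycloaddition of nitrous oxide to an alkene.

How high does the saddle point stand, in which kind of energy, and counted from where? Unless the sentence names something else, read every energy as electronic energy at ωB97M-V/def2-TZVP on geometries from B3LYP-D3(BJ)/def2-SVP in the gas phase and every barrier as measured from the separated molecules. On this footing the step has a barrier of 27.0 kcal/mol at ωB97M-V/def2-TZVP//B3LYP-D3(BJ)/def2-SVP in the gas phase, in electronic energy, above the separated molecules.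

Now the kinds of energy, one at a time. The vibrations at their zero point come in with a barrier of 28.0 kcal/mol at ωB97M-V/def2-TZVP//B3LYP-D3(BJ)/def2-SVP in the gas phase, in electronic energy with zero-point energy, above the separated molecules. The enthalpy of activation is the enthalpy of the saddle point minus the enthalpy of the starting point of the count, both at the same temperature. For this step the calculation arrives at a barrier of 27.2 kcal/mol at ωB97M-V/def2-TZVP//B3LYP-D3(BJ)/def2-SVP in the gas phase, in enthalpy, above the separated molecules. At B3LYP-D3(BJ)/def2-SVP in the gas phase, enthalpy in place of electronic energy moves the barrier, counted from the separated molecules, by 0.2 kcal/mol: the two values count as about the same.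

Free energy is the next kind, and here the step stands at a barrier of 39.2 kcal/mol at ωB97M-V/def2-TZVP//B3LYP-D3(BJ)/def2-SVP in the gas phase, in free energy (harmonic, 1 atm), above the separated molecules. At B3LYP-D3(BJ)/def2-SVP in the gas phase, free energy (harmonic, 1 atm) in place of electronic energy raises the barrier, counted from the separated molecules, by 12.2 kcal/mol. What does the treatment of the low modes do? The answer is a barrier of 39.4 kcal/mol at ωB97M-V/def2-TZVP//B3LYP-D3(BJ)/def2-SVP in the gas phase, in free energy (low modes after Grimme, 1 atm), above the separated molecules. The standard state is the remaining setting, and with it the step has a barrier of 37.5 kcal/mol at ωB97M-V/def2-TZVP//B3LYP-D3(BJ)/def2-SVP in the gas phase, in free energy (low modes after Grimme, 1 M), above the separated molecules.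

From where is the count taken? From the complex, the step shows a barrier of 30.6 kcal/mol at ωB97M-V/def2-TZVP//B3LYP-D3(BJ)/def2-SVP in the gas phase, in electronic energy, above the complex of the two partners. The same zero serves for free energy, where the step shows a barrier of 33.1 kcal/mol at ωB97M-V/def2-TZVP//B3LYP-D3(BJ)/def2-SVP in the gas phase, in free energy (low modes after Grimme, 1 M), above the complex of the two partners. How far apart do the two zeros lie? Counted from the complex of the two partners the barrier in electronic energy at B3LYP-D3(BJ)/def2-SVP in the gas phase is 4.7 kcal/mol higher than counted from the separated molecules. One caution: in a basis of this size each partner borrows the other's basis functions once the two are close, which lowers the complex and the transition state by a few kcal/mol against the separated molecules (basis-set superposition).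

Where does the step lead? The step has a 0.0 kcal/mol reaction energy at B3LYP-D3(BJ)/def2-SVP in the gas phase, in electronic energy, between the minima at the two ends of the path. It shows a -7.1 kcal/mol reaction energy at ωB97M-V/def2-TZVP//B3LYP-D3(BJ)/def2-SVP in the gas phase, in electronic energy, between the minima at the two ends of the path.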